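Here is the step, and you begin with what is drawn around its reacting atoms: `C/[N:1]=[C:9](N)\[C:8](O)=[CH:5]/C>>C[N:1]1[C:9](N)=[C:8](O)[CH:5]1C`. N1 carries a methyl group, C9 an amino group, C8 a hydroxyl group, and C5 a hydrogen and a methyl group. This step is classed by the bonds that change in it: a carbon-nitrogen bond forms, a carbon-carbon single bond becomes a double bond, a carbon-carbon double bond becomes a single bond and a carbon-nitrogen double bond becomes a single bond; the other members are steps that start from one molecule, taken from a public data set and computed anew, that share this pattern. In the steps of one class the same bonds change and the same ones share an atom; the members have at most 9 non-hydrogen atoms.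

What do you have in the reactant? It is one open-chain molecule, and the reacting atoms run N1, C9, C8, C5 along that chain. A carbon-nitrogen double bond stands at one end, a carbon-carbon double bond at the other, and the single bond C9-C8 joins them. With its amino group and its double bond to N1, C9 is the carbon of an amidine. The hydroxyl group on the double bond C8-C5 makes that part an enol.

Which atoms have to meet? The two ends of the chain, N1 and C5: the new bond C5-N1 forms. And the bonds between them? C9-N1 drops to a single bond, C8-C5 drops to a single bond, and C9-C8 rises to a double bond. The product `C[CH:5]1[C:8](O)=[C:9](N)[N:1]1C` is a four-membered ring in which N1 bears three carbons and C5 bears N1, C8, its hydrogen and its methyl group.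

In this class one molecule passes through the saddle point; its barriers here are measured from the minimum at the reactant end of the path, at B3LYP-D3(BJ)/def2-SVP, gas phase, on that level's own geometries and harmonic frequencies. Zero-point energy is what a molecule's vibrations keep at absolute zero; a barrier takes in its change from starting point to saddle point. This step's barrier is 62.6 kcal/mol in electronic energy and 60.9 kcal/mol with zero-point energy: a correction of -1.7 kcal/mol. Four in five of 212 counted steps of the class show a correction from -2.0 kcal/mol to -0.8 kcal/mol, median -1.3 kcal/mol; this step's correction lies inside that range. For a further step of the class: its electronic barrier less 1.3 kcal/mol, margin 0.7 kcal/mol: enough in at least four of five counted steps. Applied here the rule yields 61.3 kcal/mol, the calculation 60.9 kcal/mol; that leaves 0.4 kcal/mol, which is inside the margin.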